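Which bonds change in `FC(F)(F)c1ccc(/[CH:1]=[O+:4]/[BH3-:8])cc1>>FC(F)(F)c1ccc([CH2:1][O:4][BH2:8])cc1`, and how high is the barrier of this step?

Begin with the two bonds at stake: H8-C1 has to be made, and B8-H8 has to be broken. As drawn, from left to right, this step is a hydride shift from boron to carbon in the Lewis adduct of a borane and a carbonyl compound.

Now take the reactant `[BH3-:8]/[O+:4]=[CH:1]/c1ccc(C(F)(F)F)cc1` piece by piece, starting at the far end. A benzene ring carries a trifluoromethyl group on one carbon and C1 on the ring carbon opposite. No bond of the ring or of the trifluoromethyl group stands among the changes. C1 has three neighbours as drawn: that ring carbon, a hydrogen of its own, and O4, to which it is joined by a double bond. O4 carries a formal positive charge and has B8 as its second neighbour. B8 carries a formal negative charge and has four neighbours: O4 and three hydrogens. H8 is one of those hydrogens. The two formal charges cancel, so the molecule as a whole is neutral.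

H8 starts on B8, and C1 lies two bonds from B8 along the chain through O4. Once H8-C1 forms and B8-H8 breaks, C1-O4 drops to a single bond. B8-O4 is drawn as a single bond on each side of the arrow.

The product is `[BH2:8][O:4][CH2:1]c1ccc(C(F)(F)F)cc1`. C1 now bears two hydrogens, the former H8 among them. O4 links C1 and B8 through single bonds and has lost its formal charge. B8 bears two hydrogens, has three neighbours and has lost its formal charge too.

On geometries from B3LYP-D3(BJ)/def2-SVP throughout: electronic energies in the gas phase, with barriers from the reactant at its lowest located minimum. This step's barrier is 15.6 kcal/mol at B3LYP-D3(BJ)/def2-SVP and 14.6 kcal/mol at B3LYP-D3(BJ)/def2-TZVP: it moves by -1.0 kcal/mol. In its class, 151 steps computed alike, the same change comes to -0.8 kcal/mol in the median and to between -1.3 kcal/mol and -0.3 kcal/mol in eight of ten: this step lies inside that span. A next step of this class computed alike: its barrier at B3LYP-D3(BJ)/def2-SVP plus the class's median, give or take 0.5 kcal/mol, is what to expect at B3LYP-D3(BJ)/def2-TZVP: it held in eight of ten or more of these steps. For this step the sum is 14.8 kcal/mol and the barrier at B3LYP-D3(BJ)/def2-TZVP 14.6 kcal/mol: 0.2 kcal/mol apart, within the allowance; without the median added the miss is 1.0 kcal/mol; this step is itself among the 151 steps counted.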